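`COC/[CH:9]=[CH:3]/[CH:8]=[CH2:4].FC[CH:6]=[O:5]`

We have two bonds to make on this board, C4-C6 and C9-O5, and the whole step reads `COC/[CH:9]=[CH:3]/[CH:8]=[CH2:4].FC[CH:6]=[O:5]>>COC[C@H:9]1[CH:3]=[CH:8][CH2:4][C@@H:6](CF)[O:5]1`. As drawn, from left to right, this step is a hetero-Diels-Alder reaction of a diene with a heterodienophile. Let us walk round the new ring. C9 carries the methoxymethyl group and closes onto O5; C4 is the methylene end of the chain and closes onto C6, which carries the fluoromethyl group. The ring holds six atoms as drawn: O5, C9, C3, C8, C4 and C6. Around those two new bonds the rest of the drawing changes as well. C6-O5 drops to a single bond. C4-C8 drops to a single bond, C3-C9 drops to a single bond, and C8-C3 rises to a double bond. The saddle point we study is the endo one.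

How high does that saddle point stand? And what happens to the number when we change where we count from, the level, or the medium? Before we write any energy we fix the terms: the level is ωB97M-V/def2-TZVP//B3LYP-D3(BJ)/def2-SVP in the gas phase, the energies are given in electronic energy and a barrier is counted from the separated molecules, unless something else is named. For our saddle point the calculation gives a barrier that comes to 18.1 kcal/mol above the separated molecules, in electronic energy at ωB97M-V/def2-TZVP//B3LYP-D3(BJ)/def2-SVP in the gas phase.

Now the starting point. The two partners can meet in a complex, and that minimum is a zero of its own. Counted from there, the same saddle point carries a barrier that comes to 19.6 kcal/mol above the complex of the two partners, in electronic energy at ωB97M-V/def2-TZVP//B3LYP-D3(BJ)/def2-SVP in the gas phase. How far apart do the two zeros lie at the level of the geometries? Counted from the complex of the two partners the barrier in electronic energy at B3LYP-D3(BJ)/def2-SVP in the gas phase is 4.3 kcal/mol higher than counted from the separated molecules. Keep basis-set superposition in mind: with a double-zeta basis, partners that sit close use each other's basis functions, so the complex and the saddle point both come out a few kcal/mol too low relative to the separated molecules.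

Next we hold the structures still and change the method. With the saddle point and the minima on both sides kept as optimised at B3LYP-D3(BJ)/def2-SVP, the barrier in electronic energy above the separated molecules in the gas phase comes to 11.4 kcal/mol at B3LYP-D3(BJ)/def2-SVP, 16.2 kcal/mol at M06-2X/6-311+G(d,p), 14.0 kcal/mol at PBE0-D3(BJ)/def2-TZVP, 17.7 kcal/mol at ωB97X-D/6-311+G(d,p) and 18.1 kcal/mol at ωB97M-V/def2-TZVP. Now we go through it shift by shift. Going from B3LYP-D3(BJ)/def2-SVP to M06-2X/6-311+G(d,p)//B3LYP-D3(BJ)/def2-SVP, in electronic energy in the gas phase, raises the barrier, counted from the separated molecules, by 4.8 kcal/mol. Next on the board, going from B3LYP-D3(BJ)/def2-SVP to PBE0-D3(BJ)/def2-TZVP//B3LYP-D3(BJ)/def2-SVP, in electronic energy in the gas phase, raises the barrier, counted from the separated molecules, by 2.6 kcal/mol. Then, going from B3LYP-D3(BJ)/def2-SVP to ωB97X-D/6-311+G(d,p)//B3LYP-D3(BJ)/def2-SVP, in electronic energy in the gas phase, raises the barrier, counted from the separated molecules, by 6.3 kcal/mol.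

Last comes the surrounding medium, with two continuum treatments for each of two solvents. The barrier, counted from the separated molecules, rises by 1.1 kcal/mol on the way from the gas phase into a conductor-like polarizable continuum model of toluene, at B3LYP-D3(BJ)/def2-SVP, in electronic energy. Beside it, the barrier, counted from the separated molecules, rises by 1.3 kcal/mol on the way from the gas phase into the SMD (solvation model based on density) continuum model of toluene, at B3LYP-D3(BJ)/def2-SVP, in electronic energy. For the other solvent, the barrier, counted from the separated molecules, rises by 2.2 kcal/mol on the way from the gas phase into a conductor-like polarizable continuum model of acetonitrile, at B3LYP-D3(BJ)/def2-SVP, in electronic energy. Beside that, the barrier, counted from the separated molecules, rises by 2.2 kcal/mol on the way from the gas phase into the SMD (solvation model based on density) continuum model of acetonitrile, at B3LYP-D3(BJ)/def2-SVP, in electronic energy.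

Where does the step lead, once the ring `COC[C@H]1C=CC[C@@H](CF)O1` stands? The step ends with a reaction energy of -25.1 kcal/mol between the minima at the two ends of the path, in electronic energy at ωB97M-V/def2-TZVP//B3LYP-D3(BJ)/def2-SVP in the gas phase. We also record a reaction energy of -22.9 kcal/mol between the minima at the two ends of the path, in electronic energy at B3LYP-D3(BJ)/def2-SVP in the gas phase.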